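What could the forecaster see, and what not? The drawing is this: `C[C:6](C)=[N:8][C:4](=O)[N:2](C)C>>C[C:6](C)([N:8]=[C:4]=O)[N:2](C)C`. On the left, C6 carries two methyl groups and a double bond to N8; N8 is joined to the carbonyl carbon C4, and C4 bears the dimethylamino nitrogen N2. On the right, N2 sits on C6, and N8 and C4 belong to an isocyanate group. So the C6-N2 bond forms and the N2-C4 bond breaks, while C6-N8 drops to a single bond and N8-C4 rises to a double bond. The forecaster had that drawing and the list of these bonds. It had no energy, no length and no charge.

The forecaster pictured a four-center shift of the dimethylamino group. It expected N2, C4, N8 and C6 to form a four-membered ring at the saddle point. The forecaster reasoned that this shift would be costly. It expected N2 to give up its partial double bond to the carbonyl carbon. It expected the conjugation of the imine with the carbonyl to be lost as well. It argued that the lone pair of N2 would reach C6 with poor overlap. It thought that the methyl groups on C6 and the lone pair at N8 would only soften these costs. The forecaster concluded that these costs would set the barrier. It assumed that the product side would lie above the reactant side. It concluded that the transition state would be central. It expected N2-C4 to be stretched past its normal length. It expected C6-N2 to remain long at that point.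

How many stages does the path have? The path has a single stage. A height needs a convention before it means anything: unless something else is named, an energy here is an electronic energy at ωB97M-V/def2-TZVP on geometries from B3LYP-D3(BJ)/def2-SVP in the gas phase, and a barrier is counted from the minimum at the reactant end of the path. How high is the pass, then, and does the answer hang on the functional? Keeping the structures of the saddle point and of the minima on both sides as B3LYP-D3(BJ)/def2-SVP gave them, the barrier in electronic energy above the minimum at the reactant end of the path in the gas phase is 43.3 kcal/mol at B3LYP-D3(BJ)/def2-SVP, 44.1 kcal/mol at M06-2X/def2-TZVP and 42.6 kcal/mol at ωB97M-V/def2-TZVP. The blind forecast of 38.0 kcal/mol for the barrier in electronic energy above the minimum at the reactant end of the path at ωB97M-V/def2-TZVP//B3LYP-D3(BJ)/def2-SVP in the gas phase came out 4.6 kcal/mol too low.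

Next, the two bonds that carry the shift. How long is the forming one? The optimised structures have C6-N2 measuring 1.46 Å at the product end of the path and C6-N2 measuring 2.07 Å at the transition state. The forecast of 2.05 Å for C6-N2 came out 0.02 Å too short, which counts as a hit. The same question goes to the breaking one, and the calculation answers with N2-C4 measuring 1.37 Å at the reactant end of the path and N2-C4 measuring 1.56 Å at the transition state. The forecast of 1.85 Å for N2-C4 came out 0.29 Å too long.

Where on the path does the saddle point stand? An answer takes bond orders and charges, and by bond order is meant the Wiberg bond order in the IAO basis, by charge the IAO charge, at B3LYP-D3(BJ)/def2-SVP. What happens at the two ends of the breaking bond? The carbon end shows C4 with a charge of 0.47 e at the reactant end of the path and C4 with a charge of 0.46 e at the transition state. The nitrogen end shows N2 with a charge of -0.17 e at the reactant end of the path and N2 with a charge of -0.20 e at the transition state. Then the bonds themselves: the calculation has a C6-N2 bond order of 0.40 and an N2-C4 bond order of 0.79. The other two bonds of the ring show a C6-N8 bond order of 1.31 and an N8-C4 bond order of 1.37. How much of the change does that amount to? C6-N2 has covered 39% of the way to its product bond order, and N2-C4 has covered 34% of the way to its product bond order. On average the two forming and breaking bonds stand at 36% of their change in bond order, with a synchronicity of 0.93 at the transition state. The blind forecast that the transition state would be central does not hold: this is an early transition state.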